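Notes to self on the allyl cyanate step, `c1ccc(C[C@@H:6]([CH:9]=[CH2:8])[O:2][C:7]#[N:1])cc1>>c1ccc(C/[CH:6]=[CH:9]/[CH2:8][N:1]=[C:7]=[O:2])cc1`.

Start with what is drawn. The reactant `c1ccc(C[C@@H:6]([CH:9]=[CH2:8])[O:2][C:7]#[N:1])cc1` has a cyanate group, O2-C7-N1, hanging from C6 through oxygen. C6 is a stereocentre and carries three neighbours worth naming: the benzyl methylene that leads to the phenyl ring, the vinyl group made of C9 and C8, and the oxygen O2. C8 is the terminal methylene end of the vinyl group and bears nothing but hydrogens. N1 is the free end of the cyanate and is bonded only to C7.

The product `c1ccc(C/[CH:6]=[CH:9]/[CH2:8][N:1]=[C:7]=[O:2])cc1` has an isocyanate group attached through nitrogen to C8, and the alkene now lies between C6 and C9, drawn trans. So reading the two drawings against each other: N1-C8 forms and O2-C6 breaks. Around them, C6-C9 rises to a double bond and C9-C8 drops to a single bond. In the heteroatom chain, C7-O2 rises to a double bond, and the triple bond N1-C7 goes to a double bond. Counting N1, C7, O2, C6, C9 and C8, the reacting atoms form a ring of six atoms at the transition state.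

Questions to carry along the path. Where do the atoms stand near the reactant end of the stretch, and what is the energy there? Which of the two sigma bonds changes ahead of the other? Where does the transition state lie, and how high is it? Where do things stand near the product end?

Two conventions before any number: the bond orders are of Wiberg's kind, in the IAO basis, and energies are given in electronic energy at B3LYP-D3(BJ)/def2-SVP in the gas phase, unless something else is named, and a barrier is counted from the minimum at the reactant end of the path.

Near the reactant end, the things to look at are the gap between the nitrogen and the methylene end and the state of the carbon-oxygen link at the stereocentre: at 1% of the stretch of the path in which the bonds change the electronic energy at B3LYP-D3(BJ)/def2-SVP in the gas phase is 5.9 kcal/mol above the minimum at the reactant end of the path, with N1-C8 at 2.85 Å (bond order 0.02), O2-C6 at 1.56 Å (0.75).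

Next is the sequence of the two sigma bonds. The computed path says that along the path O2-C6 changes before N1-C8. For the record, O2-C6 is half changed at 27% of the stretch of the path in which the bonds change, while N1-C8 is half changed at 64% of that stretch.

Now the location of the top. In the calculation, the transition state comes at 35% of that stretch. Its height comes out as a barrier of 13.3 kcal/mol in electronic energy above the minimum at the reactant end of the path at B3LYP-D3(BJ)/def2-SVP in the gas phase. A single-point energy on the same geometries gives a barrier of 18.2 kcal/mol in electronic energy above the minimum at the reactant end of the path at ωB97M-V/def2-TZVP//B3LYP-D3(BJ)/def2-SVP in the gas phase.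

What remains is the product end. There the same two distances are the ones to check, now with nitrogen at C8 and oxygen off C6: at 98% of the stretch of the path in which the bonds change the electronic energy at B3LYP-D3(BJ)/def2-SVP in the gas phase is 13.6 kcal/mol below the minimum at the reactant end of the path, with N1-C8 at 1.52 Å (bond order 0.89), O2-C6 at 2.67 Å (0.01).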